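Look at what sits on the reacting atoms in this step: `C[C@@H:1](C1CC1)[CH2:7][O:8][CH:5]=[O:2]>>C[C:1](C1CC1)=[CH2:7].[O:8]=[CH:5][OH:2]`. C1 carries a methyl group, a cyclopropyl ring and H1. Its neighbour C7 is a methylene carbon bound to O8, and O8 is the single-bonded oxygen of a formate ester, whose C5 holds the double-bonded O2. So you have a tertiary carbon with its hydrogen, right next to a primary carbon with its oxygen. The step drawn here, read from left to right, is an ester pyrolysis (syn elimination of an acid from a carboxylic or carbonic ester).

What has to change? You can read it off the drawing: H1-O2 forms, H1-C1 breaks and C7-O8 breaks. Meanwhile C1-C7 rises to a double bond, O8-C5 rises to a double bond and C5-O2 drops to a single bond. The reacting atoms form a ring of six atoms at the transition state: H1, C1, C7, O8, C5 and O2.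

Here is what one would expect from these structures alone. The forecaster reasoned that a primary carbon like C7 would not stabilize positive charge. The forecaster thought that the tertiary carbon-hydrogen bond at C1 would be weaker than a primary one, so H1-O2 should change before C7-O8. The forecaster argued that the tertiary hydrogen and the cyclopropyl group should lower the barrier somewhat from that of an unsubstituted case. The forecaster expected an energy cost overall, so the transition state should lie somewhat past the midpoint, and the cyclic geometry should keep it near central. The forecaster expected a single transition state and one kinetic stage.

Now to the calculation. What follows is electronic energy at B3LYP-D3(BJ)/def2-SVP in the gas phase wherever nothing else is named, with each barrier counted from the minimum at the reactant end of the path. By bond order is meant the Wiberg bond order in the IAO basis.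

Follow H1 and O8 along the path: at 51% of the stretch of the path in which the bonds change the electronic energy at B3LYP-D3(BJ)/def2-SVP in the gas phase is 42.9 kcal/mol above the minimum at the reactant end of the path, with H1-O2 at 1.59 Å (bond order 0.12), H1-C1 at 1.11 Å (0.73), C7-O8 at 1.90 Å (0.64).

Where does the transition state lie? The transition state comes at 69% of the stretch of the path in which the bonds change. The blind forecast that the transition state would be central holds: judged by how far the bond changes have come at the transition state, 51% on average (under 40% early, over 60% late), the transition state is central; the per cent of the stretch says where it lies on the way, which is another measure.

How high does the path go? The climb comes out as a barrier of 53.7 kcal/mol in electronic energy above the minimum at the reactant end of the path at ωB97M-V/def2-TZVP//B3LYP-D3(BJ)/def2-SVP in the gas phase, with a barrier of 49.1 kcal/mol in electronic energy above the minimum at the reactant end of the path at B3LYP-D3(BJ)/def2-SVP in the gas phase beside it. The blind forecast of 41.0 kcal/mol for the barrier in electronic energy above the minimum at the reactant end of the path at B3LYP-D3(BJ)/def2-SVP in the gas phase came out 8.1 kcal/mol too low.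

Do the bonds change one after the other or all at once? The blind forecast that H1-O2 would change before C7-O8 along the path has the numbers leaning against it: they put C7-O8 ahead, though not by enough on every measure for a firm call. For the three drawn bonds, H1-O2 is half changed at 71% of the stretch of the path in which the bonds change, H1-C1 is half changed at 69% of that stretch and C7-O8 is half changed at 64% of that stretch.

Now look once more at H1 and O8: at 74% of the stretch of the path in which the bonds change the electronic energy at B3LYP-D3(BJ)/def2-SVP in the gas phase is 47.1 kcal/mol above the minimum at the reactant end of the path, with H1-O2 at 1.22 Å (bond order 0.48), H1-C1 at 1.42 Å (0.32), C7-O8 at 2.06 Å (0.24). The point at 74% of that stretch is not the path's end: its energy stands 38.5 kcal/mol above the minimum at the product end of the path. The step as a whole has an 8.6 kcal/mol reaction energy in electronic energy between the minima at the two ends of the path at B3LYP-D3(BJ)/def2-SVP in the gas phase.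

How many stages does the path have? The blind forecast that the path would run in one stage holds: the path has a single stage.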